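A: Look at the groups in `OC/[C:7](=[CH:1]\CCCC[CH:4]=[CH2:9])[CH:5]=[CH2:2]>>OC[C:7]1=[CH:5][CH2:2][CH2:9][C@@H:4]2CCCC[C@H:1]21`. C7 carries a hydroxymethyl group and stands between C1 and C5. C1 carries a four-carbon tether, and that tether ends at C4, which is joined to the terminal carbon C9 in a vinyl group.

B: Which bonds must change?

A: C1-C4 forms and C2-C9 forms. C7-C5 rises to a double bond, while C1-C7, C5-C2 and C4-C9 each drop to a single bond. The product has two fused six-membered rings.

B: So what is the step?

A: The step drawn here, read from left to right, is an intramolecular Diels-Alder reaction.

B: Which ring fusion does the saddle point have?

A: It is trans.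

B: What would one expect from the drawing alone?

A: The forecaster reasoned that a plain terminal alkene and a diene with only a hydroxymethyl group would react like an unactivated pair. It thought the hydroxymethyl group would lower the barrier slightly at most. The forecaster reasoned that folding the tether would raise the barrier a little.

B: And the energy of the whole step?

A: The forecaster reasoned that trading two pi bonds for two sigma bonds would make the reaction strongly exothermic. It expected the new cyclohexene to temper that slightly.

B: Then let us have the energies. What is the convention?

A: What follows is electronic energy at ωB97M-V/def2-TZVP on geometries from B3LYP-D3(BJ)/def2-SVP in the gas phase, with each barrier counted from the reactant at its lowest located minimum, wherever nothing else is named.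

B: How high is the saddle point?

A: The calculation finds a barrier of 25.6 kcal/mol at ωB97M-V/def2-TZVP//B3LYP-D3(BJ)/def2-SVP in the gas phase, in electronic energy, above the reactant at its lowest located minimum. The blind forecast of 24.0 kcal/mol for the barrier in electronic energy above the reactant at its lowest located minimum at ωB97M-V/def2-TZVP//B3LYP-D3(BJ)/def2-SVP in the gas phase lies 1.6 kcal/mol under the calculated value and counts as a hit.

B: And with zero-point energy?

A: That count stands at a barrier of 26.0 kcal/mol at ωB97M-V/def2-TZVP//B3LYP-D3(BJ)/def2-SVP in the gas phase, in electronic energy with zero-point energy, above the reactant at its lowest located minimum.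

B: Enthalpy?

A: Here we have a barrier of 24.8 kcal/mol at ωB97M-V/def2-TZVP//B3LYP-D3(BJ)/def2-SVP in the gas phase, in enthalpy, above the reactant at its lowest located minimum.

B: Free energy?

A: Going from electronic energy to free energy (harmonic, 1 atm) at B3LYP-D3(BJ)/def2-SVP in the gas phase raises the barrier, counted from the reactant at its lowest located minimum, by 2.7 kcal/mol. The figure to quote is a barrier of 28.3 kcal/mol at ωB97M-V/def2-TZVP//B3LYP-D3(BJ)/def2-SVP in the gas phase, in free energy (harmonic, 1 atm), above the reactant at its lowest located minimum.

B: What does the treatment of low modes after Grimme do?

A: It places the entropy of each vibration between that of a harmonic oscillator and that of a free rotor, closer to the rotor the softer the vibration, while zero-point energy and enthalpy stay harmonic. For this step it yields a barrier of 27.6 kcal/mol at ωB97M-V/def2-TZVP//B3LYP-D3(BJ)/def2-SVP in the gas phase, in free energy (low modes after Grimme, 1 atm), above the reactant at its lowest located minimum.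

B: And the standard state?

A: The harmonic treatment then yields a barrier of 28.3 kcal/mol at ωB97M-V/def2-TZVP//B3LYP-D3(BJ)/def2-SVP in the gas phase, in free energy (harmonic, 1 M), above the reactant at its lowest located minimum. The Grimme treatment yields a barrier of 27.6 kcal/mol at ωB97M-V/def2-TZVP//B3LYP-D3(BJ)/def2-SVP in the gas phase, in free energy (low modes after Grimme, 1 M), above the reactant at its lowest located minimum.

B: What if the count starts on the path itself?

A: That zero gives a barrier of 22.0 kcal/mol at ωB97M-V/def2-TZVP//B3LYP-D3(BJ)/def2-SVP in the gas phase, in electronic energy, above the minimum at the reactant end of the path.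

B: Where does the step lead?

A: The step has a -43.1 kcal/mol reaction energy at ωB97M-V/def2-TZVP//B3LYP-D3(BJ)/def2-SVP in the gas phase, in electronic energy, between the minima at the two ends of the path. The geometry method gives a -41.4 kcal/mol reaction energy at B3LYP-D3(BJ)/def2-SVP in the gas phase, in electronic energy, between the minima at the two ends of the path. Another count has a -45.1 kcal/mol reaction energy at ωB97M-V/def2-TZVP//B3LYP-D3(BJ)/def2-SVP in the gas phase, in electronic energy, between the reactant and the product, each at its lowest located minimum. The blind forecast of -37.0 kcal/mol for the reaction energy in electronic energy between the reactant and the product, each at its lowest located minimum at ωB97M-V/def2-TZVP//B3LYP-D3(BJ)/def2-SVP in the gas phase lies 8.1 kcal/mol over the calculated value.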